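`C[N-:5][N+:9]#[C:6]C(F)(F)F.C1C[C:7](=[O:3])CCO1`

C6-O3 and N5-C7 are the two bonds to make, and both are read off this drawing: `C[N-:5][N+:9]#[C:6]C(F)(F)F.C1C[C:7](=[O:3])CCO1>>C[N:5]1[N:9]=[C:6](C(F)(F)F)[O:3][C:7]12CCOCC2`. The step drawn here, read from left to right, is a 1,3-dipolar cycloaddition of a nitrile imine to a carbonyl group.

On the left stand two molecules, each neutral overall. One is a short open chain: a methyl group on N5, N5 bonded to N9, N9 joined by a triple bond to C6, and a trifluoromethyl group on C6. N5 carries the formal negative charge and N9 the formal positive one. The other is a six-membered ring with one ring oxygen. Its ketone carbon C7 stands opposite that oxygen, has a methylene group on each side and is double-bonded to O3. On the right stands one molecule, `C[N:5]1[N:9]=[C:6](C(F)(F)F)[O:3][C:7]12CCOCC2`, with no formal charges. C6-O3 joins the ketone oxygen to the carbon bearing the trifluoromethyl group, and N5-C7 joins the methylated nitrogen to the ketone carbon. O3-C7 drops to a single bond. C6-N9 is drawn triple on the left and double on the right. No pair of atoms bonded on the left comes apart on the right. Five atoms make up the new ring: N5, N9, C6, O3 and C7. C7 is a spiro centre: it belongs to this five-membered ring and to the six-membered ring of the ketone, with single bonds to O3, to N5 and to the two methylene carbons.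

Only the level of the energy changes: the geometries are those of B3LYP-D3(BJ)/def2-SVP; a reaction energy is the difference between the separate, relaxed molecules of the two sides; the energies are electronic, in the gas phase. From B3LYP/def2-SVP to B3LYP-D3(BJ)/def2-SVP this step's reaction energy goes from -45.3 kcal/mol to -53.1 kcal/mol; the shift is -7.8 kcal/mol. In this class, with 67 steps counted, the shift has a median of -6.0 kcal/mol, eight of ten from -8.0 kcal/mol to -4.3 kcal/mol; this step is among those counted and lies inside that span. As to a further step of the class, its reaction energy at B3LYP/def2-SVP less 6.0 kcal/mol stands for the one at B3LYP-D3(BJ)/def2-SVP, give or take 2.0 kcal/mol, that span's farthest reach from its median; the margin is on the shift between the two levels alone, not on how accurate either level is. On this step: -45.3 kcal/mol less 6.0 kcal/mol gives -51.3 kcal/mol; at B3LYP-D3(BJ)/def2-SVP the calculation gives -53.1 kcal/mol, a gap of 1.8 kcal/mol, inside the margin.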